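The forecaster thought of a cyclic group transfer on seeing the step `NC[CH:1]([OH:7])[CH3:5].[H]/[N:8]=[N:9]/[H]>>[NH2:8][NH:9][CH3:5].NC[CH:1]=[O:7]`. It reasoned that this was a double group transfer, with a methyl group in place of one of the usual migrating hydrogens.

Partner A is `[CH3:5][CH:1]([OH:7])CN`, which bears C1, H7, C5 and O7, and partner B is `[H]/[N:8]=[N:9]/[H]`, which bears N8 and N9. In the drawn structures C1 carries the hydroxyl group, the methyl carbon C5 and an aminomethyl chain, and N8 and N9 are joined by a double bond. Across the step O7-H7 and C1-C5 break while N8-H7 and C5-N9 form, and the reacting atoms form a ring of six atoms. C1-O7 rises to a double bond and N9-N8 drops to a single bond. The products are `CNN` and `NCC=O`.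

The forecaster expected N8 to take H7 from O7 in a well-behaved transfer through the cyclic array. It expected the developing carbonyl character at C1 to help that proton half. The forecaster reasoned that the methyl half would carry the cost. A saturated carbon would have to pass between two centres through a roughly trigonal geometry with long partial bonds on both sides. It would have no pi system on C5 to stabilise that passage. The forecaster thought the trans geometry of partner B would dispose the two acceptor positions poorly for a compact cycle. It expected the methyl migration to dominate the barrier. The forecaster judged the step close to thermoneutral, since the carbonyl gain should roughly balance the loss of the nitrogen-nitrogen pi bond. It concluded that the transition state should sit near the middle of the path. For the hydrogen it expected a position roughly midway between O7 and N8, a little nearer O7.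

For the energies that enter next, the level is ωB97M-V/def2-TZVP//B3LYP-D3(BJ)/def2-SVP in the gas phase and the energies are given in electronic energy, unless something else is named; a barrier is counted from the complex of the two partners. For the step as a whole the calculation finds a reaction energy of 0.1 kcal/mol in electronic energy between the minima at the two ends of the path at ωB97M-V/def2-TZVP//B3LYP-D3(BJ)/def2-SVP in the gas phase. How is the cost of reaching the saddle point divided between the partners? The electronic distortion energy of partner A at B3LYP-D3(BJ)/def2-SVP in the gas phase, 129.2 kcal/mol, is larger than that of partner B, 3.5 kcal/mol. The distortion is set against an electronic interaction energy of -81.0 kcal/mol between the two distorted partners at the transition state at B3LYP-D3(BJ)/def2-SVP in the gas phase. How high does the saddle point stand above the complex? On the geometries optimised at B3LYP-D3(BJ)/def2-SVP, the saddle point's and those of the minima on both sides, the barrier in electronic energy above the complex of the two partners in the gas phase comes to 64.6 kcal/mol at B3LYP-D3(BJ)/def2-SVP, 75.3 kcal/mol at M06-2X/def2-TZVP and 75.1 kcal/mol at ωB97M-V/def2-TZVP. The blind forecast of 52.0 kcal/mol for the barrier in electronic energy above the complex of the two partners at ωB97M-V/def2-TZVP//B3LYP-D3(BJ)/def2-SVP in the gas phase lies 23.1 kcal/mol under the calculated value.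

Turning to the geometry, the hydroxyl hydrogen is the natural place to begin. The computed path opens with an O7-H7 distance of 0.98 Å at the reactant end of the path and arrives at an O7-H7 distance of 1.52 Å at the transition state. The forecast of 1.15 Å for O7-H7 is 0.37 Å shorter than the calculated value. On the nitrogen side of the same hydrogen, the optimised saddle point has an N8-H7 distance of 1.07 Å, beside an N8-H7 distance of 1.03 Å at the product end of the path. The blind forecast of 1.30 Å for N8-H7 at the transition state is 0.23 Å longer than the calculated value.

The heavy atoms come next. The bond that C5 leaves shows a C1-C5 distance of 1.53 Å at the reactant end of the path and a C1-C5 distance of 2.17 Å at the transition state. The bond that C5 makes shows a C5-N9 distance of 2.31 Å, set against a C5-N9 distance of 1.45 Å at the product end of the path.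

For what follows, by bond order is meant the Wiberg bond order in the IAO basis, by charge the IAO charge, at B3LYP-D3(BJ)/def2-SVP. How much charge passes between the partners? Partner A has taken up 0.07 e of charge at the transition state, and partner B has given up 0.07 e of charge at the transition state. At the migrating carbon the calculation sets a charge of -0.40 e on C5 at the reactant end of the path beside a charge of -0.52 e on C5 at the transition state.

The bond orders at the saddle point complete the account of the ring. The bond order of C5-N9 at the transition state, 0.36, is smaller than that of N8-H7, 0.72, and the bond order of C1-C5 at the transition state, 0.45, is larger than that of O7-H7, 0.17. The carbon-oxygen and nitrogen-nitrogen bonds carry a C1-O7 bond order of 1.47 at the transition state and an N9-N8 bond order of 1.56.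

How far has each bond travelled along its own change? O7-H7 has made 78% of its change in bond order, and N8-H7 has made 76% of its change in bond order. C1-C5 has made 55% of its change in bond order, while C5-N9 has made 34% of its change in bond order. Along the path C5-N9 lags behind O7-H7. The four bonds show a synchronicity of 0.82 at the transition state. The path runs in one stage. On average the four forming and breaking bonds stand at 61% of their change in bond order at the transition state. The blind forecast that the transition state would be central does not hold: the saddle point is late.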